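`CC[C:3]#[N+:2][CH2-:7].C[C:9]#[C:8]c1ccc(Cl)cc1`

Bonds to make: C3-C8 and C7-C9, two new carbon-carbon bonds, with none to break outright in the drawing: `CC[C:3]#[N+:2][CH2-:7].C[C:9]#[C:8]c1ccc(Cl)cc1>>CC[C:3]1=[N:2][CH2:7][C:9](C)=[C:8]1c1ccc(Cl)cc1`.

The step drawn here, read from left to right, is a 1,3-dipolar cycloaddition of a nitrile ylide to an alkyne.

The nitrile ylide `[CH2-:7][N+:2]#[C:3]CC` has a chain of three atoms at its reacting end: C7, N2, C3. C7 is a methylene end that carries the formal minus charge, and N2 carries the formal plus charge. C3 is triply bonded to N2 and bears an ethyl group. The alkyne `C[C:9]#[C:8]c1ccc(Cl)cc1` has its triple bond between C8 and C9. C8 bears a phenyl ring with a chlorine in the para position, and C9 bears a methyl group.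

The product `CC[C:3]1=[N:2][CH2:7][C:9](C)=[C:8]1c1ccc(Cl)cc1` is one neutral molecule with a five-membered ring of four carbons and one nitrogen, in the order C3, N2, C7, C9, C8. C3-C8 joins the ethyl-bearing carbon to the aryl-bearing carbon. C7-C9 joins the methylene carbon to the methyl-bearing carbon. C8-C9, a triple bond in the alkyne, is a double bond in the product. Between C3 and N2 the drawing has a triple bond on the left and a double bond on the right. Neither N2 nor C7 carries a formal charge on the product side. C3, C8 and C9 carry no hydrogen there, and C7 is the ring's one methylene.

The geometries come from B3LYP-D3(BJ)/def2-SVP and stay the same at both levels; reaction energies are differences between the separate, relaxed molecules of the two sides; electronic energies in the gas phase are used throughout.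

This step's reaction energy reads -89.9 kcal/mol at B3LYP-D3(BJ)/def2-SVP and -94.7 kcal/mol at ωB97M-V/def2-TZVP; the shift is -4.8 kcal/mol.

Within the class, over 296 counted steps, the median shift is -2.9 kcal/mol and eight of ten fall between -4.5 kcal/mol and -2.2 kcal/mol; among those counted, this step lies under that span.

On a further step of the class, its reaction energy at B3LYP-D3(BJ)/def2-SVP less 2.9 kcal/mol stands for the one at ωB97M-V/def2-TZVP, usually to within 1.6 kcal/mol, as far as that span reaches from the median; such a margin covers the move from one level to the other and says nothing of the error left at the second.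

On this step: -89.9 kcal/mol less 2.9 kcal/mol gives -92.8 kcal/mol; the calculation at ωB97M-V/def2-TZVP has -94.7 kcal/mol, 1.9 kcal/mol away, outside the margin.

How often such an estimate holds was counted on some computed cases of the class; for further cases it may hold less often.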